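`C1CC1/[CH:6]=[S+:1]/[O-:4].C[C:3]#[C:2]c1ccoc1`

At the reactant end of the path stand two partners. In the sulfine, C6 carries a hydrogen and a cyclopropyl group and is doubly bonded to S1, which bears a formal positive charge and is singly bonded to O4, which bears a formal negative charge. In the alkyne, C2 and C3 are joined by a triple bond; C2 carries a furan ring and C3 a methyl group. The reaction as drawn is `C1CC1/[CH:6]=[S+:1]/[O-:4].C[C:3]#[C:2]c1ccoc1>>C[C:3]1=[C:2](c2ccoc2)[O:4][S:1][C@@H:6]1C1CC1`. As drawn, from left to right, this step is a 1,3-dipolar cycloaddition of a sulfine (a thiocarbonyl oxide) to an alkyne. The drawn product holds a ring of five atoms, in the sequence C3, C2, O4, S1, C6. Two bonds form to close it: C6-C3, the new bond from the cyclopropyl-bearing carbon to the methyl-bearing carbon, and O4-C2, the new bond from oxygen to the furan-bearing carbon. C6-S1 drops to a single bond. C3-C2 is a double bond in the drawn product, and its carbons keep the methyl group and the furan ring. The sulfur stays bonded to C6 and to O4, and the drawn product carries neither formal charge.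

Energies and bond orders now enter. Energies are given in electronic energy at B3LYP-D3(BJ)/def2-SVP in the gas phase, unless something else is named, and a barrier is counted from the complex of the two partners. The bond orders are of Wiberg's kind, in the IAO basis and the charges are IAO charges. The atoms to look at along the path are the two pairs that end up bonded, C6 with C3 and O4 with C2. In the calculation, at 4% of the stretch of the path in which the bonds change the electronic energy at B3LYP-D3(BJ)/def2-SVP in the gas phase is 13.9 kcal/mol above the complex of the two partners, with C6-C3 at 2.63 Å (bond order 0.06), O4-C2 at 2.55 Å (0.06).

Where does the transition state lie? The transition state comes at 38% of the stretch of the path in which the bonds change. Judged by how far the bond changes have come, the transition state is early. How high is that point? The climb to it comes out as a 21.6 kcal/mol barrier in electronic energy above the complex of the two partners at B3LYP-D3(BJ)/def2-SVP in the gas phase. Beside it stands a 28.7 kcal/mol barrier in electronic energy above the complex of the two partners at ωB97M-V/def2-TZVP//B3LYP-D3(BJ)/def2-SVP in the gas phase. Back at the atoms C6, C3, O4 and C2, at 38% of the stretch of the path in which the bonds change the electronic energy at B3LYP-D3(BJ)/def2-SVP in the gas phase is 21.6 kcal/mol above the complex of the two partners, with C6-C3 at 2.21 Å (bond order 0.34), O4-C2 at 2.22 Å (0.26). At 38% of that stretch the path is not yet at its end: the energy there lies 74.4 kcal/mol above the minimum at the product end of the path. The calculation gives a reaction energy of -52.8 kcal/mol in electronic energy between the minima at the two ends of the path at B3LYP-D3(BJ)/def2-SVP in the gas phase.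

Do C6-C3 and O4-C2 change together or one after the other? Along the path the bonds change in one stage. C6-C3 is half changed at 47% of the stretch of the path in which the bonds change, and O4-C2 is half changed at 58% of that stretch. A basis as small as def2-SVP describes oxidised sulfur poorly. On the same geometries the more reliable ωB97M-V/def2-TZVP gives this step a reaction energy of -45.1 kcal/mol.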